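`O=[C:6]=[CH:9]Br.N#Cc1cccc([CH:3]=[O:7])c1>>N#Cc1cccc([C@@H:3]2[C@@H:9](Br)[C:6](=O)[O:7]2)c1`

`O=[C:6]=[CH:9]F.N#Cc1cccc([CH:3]=[O:7])c1>>N#Cc1cccc([C@@H:3]2[C@@H:9](F)[C:6](=O)[O:7]2)c1`

The pair shown is made of two reactions of a single class: each time, from left to right as drawn, a [2+2] cycloaddition of a ketene with a carbonyl compound to a beta-lactone.

Both reactions start from the same aldehyde: a benzene ring with a formyl group, whose C3 and O7 form the carbonyl unit, and a cyano group meta to it. The other molecule on the left-hand side is a ketene, in which C6 carries the terminal oxygen and is double-bonded to C9, and C9 carries one hydrogen and one halogen atom. In the bromo member that atom is bromine; in the fluoro member it is fluorine. The right-hand side of each reaction is a single molecule with a four-membered ring. This ring runs from C3 through C9, C6 and O7 back to C3. Two bonds form, in both reactions alike: C9-C3 joins the ketene's terminal carbon to the aldehyde carbon, and C6-O7 joins the ketene's central carbon to the aldehyde oxygen. C9-C6 drops to a single bond, and C3-O7 drops to a single bond. The one group changed between the members is the halogen atom. It sits directly on C9, an atom whose bonds change: on the left a ketene carbon, on the right a ring carbon bonded to C3 and C6.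

The reaction energies compared are electronic ones, for the gas phase; two reaction energies within 1.0 kcal/mol of each other are too close to call; otherwise the more negative one is named as the lower; at neither level is a structure relaxed again: reactants and products stand as optimised at B3LYP-D3(BJ)/def2-SVP; one definition serves both members: right-hand side less left-hand side, taken between the separate, relaxed molecules of the two sides.

For the reaction energy at M06-2X/def2-TZVP the calculation returns -31.5 kcal/mol for the bromo member and -40.2 kcal/mol for the fluoro member: a difference of 8.7 kcal/mol, and the fluoro member lies lower.

At ωB97M-V/def2-TZVP the reaction energy of the bromo member is -33.3 kcal/mol and that of the fluoro member -41.6 kcal/mol; the two differ by 8.3 kcal/mol, with the fluoro member the lower.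

The difference, the fluoro member's reaction energy less the bromo member's, is what a formal exchange would cost or give: the fluoro member's reaction forwards together with the bromo member's backwards.

As the level changes, the bromo member's reaction energy shifts by -1.8 kcal/mol, the fluoro member's by -1.4 kcal/mol; the difference between the two changes by 0.4 kcal/mol, from -8.7 kcal/mol to -8.3 kcal/mol.

From 357 reactions of this class 461 pairs were formed and counted: by size, reaction energies shift by 1.6 kcal/mol in the median and differences change by 0.3 kcal/mol; eight in ten differences change by no more than 0.5 kcal/mol; ranking is possible at M06-2X/def2-TZVP for 388 pairs: at ωB97M-V/def2-TZVP the ranking comes out the same in 384, opposite in none, too close to call in 4; this pair was itself counted for the class.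

For one more pair from the class, the difference at M06-2X/def2-TZVP serves as the estimate at ωB97M-V/def2-TZVP, to within 0.5 kcal/mol eight times out of ten; the lower member stays the lower in 384 of 388 pairs that can be ranked; one reaction energy alone shifts by 1.6 kcal/mol in the median, at least double the 0.3 kcal/mol of a difference; what is measured is the change of level, not the error of either level.

This pair: a change of 0.4 kcal/mol in the difference, within the 0.5 kcal/mol that covers eight pairs in ten; the fluoro member stays the lower member, at M06-2X/def2-TZVP and at ωB97M-V/def2-TZVP.

How often such an estimate holds was counted on some computed cases of the class; for further cases it may hold less often.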